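Here is the problem as it is set. We take the step `[H]/N=[C:7](/[CH:4]=[C:1](C)C)[NH:8]C>>C[C:1](C)([CH:4]=[C:7]=N)[NH:8]C`, in which the reactant `[H]/N=C(/C=C(C)C)NC` gives the single product `CNC(C)(C)C=C=N`. How high is the barrier, and what is the reaction energy? The convention for the answer: unless something else is named, an energy here is an electronic energy at B3LYP-D3/TZVP in the gas phase, and a barrier is counted from the reactant as the data set optimised it on its own. The energies are the RGD1 data set's own, at B3LYP-D3/TZVP; the set assigned the saddle point to this reaction with a trained classifier and reports no path followed from it at a DFT level; bond orders and charges are ours, at B3LYP-D3(BJ)/def2-SVP on the data set's geometries.

Let us read the structures. In the reactant, the methylamino nitrogen N8 sits on C7, the carbon that also carries the imine nitrogen. C7 is bonded to C4, and C4 is doubly bonded to C1, which carries two methyl groups. In the product, N8 sits on C1, and C4 and C7 are joined by a double bond inside a cumulated unit with the terminal nitrogen. So N8-C1 forms and N8-C7 breaks. C1-C4 drops to a single bond, and C7-C4 rises to a double bond. The reacting atoms N8, C7, C4 and C1 make a ring of four atoms at the transition state.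

What would we say about the barrier with no computer at hand? The forecaster reasoned that a shift of an amino group over three carbons needs a compact four-membered arrangement with N8 partly bonded to both carbons. It thought such an arrangement orbitally unfavourable, so the barrier should exceed that of ordinary pericyclic steps. The forecaster argued that the reactant is a well stabilised conjugated system, while it judged that the cumulated product has lost that stabilisation. The forecaster held that the two methyl groups on C1 would support positive character there, and that the lone pair on N8 would keep the migrating group nucleophilic, so the step should stay short of extreme.

For this case the calculation gives a barrier of 62.6 kcal/mol in electronic energy at B3LYP-D3/TZVP in the gas phase (above the reactant as the data set optimised it on its own). On the height of the climb: the blind forecast of 46.0 kcal/mol for the barrier in electronic energy at B3LYP-D3/TZVP in the gas phase (above the reactant as the data set optimised it on its own) came out 16.6 kcal/mol too low. The two sides of the step are separated by a reaction energy of 21.6 kcal/mol in electronic energy at B3LYP-D3/TZVP in the gas phase (between the molecules of the two sides, each as the data set optimised it on its own). For the way back the calculation gives a reverse barrier of 41.0 kcal/mol in electronic energy at B3LYP-D3/TZVP in the gas phase (above the product as the data set optimised it on its own).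

Now, what does the four-membered ring look like at the saddle point? The forecaster expected a late transition state with the breaking bond substantially stretched. It guessed that the forming bond would be only partly made, and that the two distances would be nearly balanced.

The calculated saddle point shows lengths of 1.94 Å for N8-C1 and 1.54 Å for N8-C7 at the transition state. For the forming bond, the forecast of 2.08 Å for N8-C1 came out 0.14 Å too long, which counts as a hit. For the breaking bond, the forecast of 1.98 Å for N8-C7 came out 0.44 Å too long. The two distances are thus less balanced than the forecaster guessed.

How far has each bond come in electronic terms? A word on the measure: by bond order is meant the Wiberg bond order in the IAO basis, by charge the IAO charge, at B3LYP-D3(BJ)/def2-SVP on the data set's geometries. On the two bonds to nitrogen: N8-C1 has made 51% of its change in bond order at the transition state, and N8-C7 has made 26% of its change in bond order. The carbon skeleton shows C1-C4 with a bond order of 1.22 and C7-C4 with a bond order of 1.33. On the position of the saddle point as a whole: on average the two forming and breaking bonds stand at 38% of their change in bond order, and the saddle point is early. By this measure it lies earlier than the late transition state that the forecaster expected.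

And the positive character at C1 that came up earlier? The calculation gives a charge of 0.21 e on C1 at the transition state, beside a charge of -0.25 e on N8.

Answer: a barrier of 62.6 kcal/mol in electronic energy at B3LYP-D3/TZVP in the gas phase (above the reactant as the data set optimised it on its own); a reaction energy of 21.6 kcal/mol in electronic energy at B3LYP-D3/TZVP in the gas phase (between the molecules of the two sides, each as the data set optimised it on its own).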